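Methyl member: `Fc1ccc([C:1]#[N+:3][O-:4])cc1.C[C:8]#[CH:7]>>C[c:8]1[c:1](-c2ccc(F)cc2)[n:3][o:4][cH:7]1`. Ethoxy member: `Fc1ccc([C:1]#[N+:3][O-:4])cc1.CCO[C:8]#[CH:7]>>CCO[c:8]1[c:1](-c2ccc(F)cc2)[n:3][o:4][cH:7]1`. Each of the two reactions drawn here, read from left to right, is a 1,3-dipolar cycloaddition of a nitrile oxide to an alkyne.

Same in both: the nitrile oxide. It is a linear-drawn chain of C1, N3 and O4, with C1 triple-bonded to N3, a formal plus charge on N3 and a formal minus charge on O4. C1 carries a phenyl ring with a fluorine para to the point of attachment; that fluorine stays outside the reacting atoms. The partner is a terminal alkyne in each case: propyne in the methyl member, ethoxyethyne in the ethoxy member. In both alkynes, C7 is the end carbon and carries the hydrogen, and C8 is the inner carbon.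

Two bonds form in each reaction: C1-C8 and O4-C7. No bond is drawn as breaking. C1-N3 and C8-C7, both triple as drawn, stand in the product as ring bonds, no longer triple.

The one change is the group on C8: a methyl group in the methyl member, an ethoxy group attached through its oxygen in the ethoxy member. Either way it sits directly on a reacting atom, one that gains a bond in C1-C8.

The products are isoxazoles, five-membered rings running O4, N3, C1, C8, C7. The fluorophenyl ring remains on C1, the varied group on C8, and the hydrogen on C7.

A gap is called only where it is larger than 1.0 kcal/mol; for either member a barrier is the height above the separated molecules; electronic energy and the gas phase hold for every barrier here; one set of geometries, from B3LYP-D3(BJ)/def2-SVP, serves both levels. At B3LYP/def2-SVP one finds a barrier of 19.6 kcal/mol for the methyl member and of 17.5 kcal/mol for the ethoxy member: the ethoxy member has the lower one, by 2.1 kcal/mol. At B3LYP-D3(BJ)/def2-SVP the calculation gives 13.0 kcal/mol for the methyl member and 11.4 kcal/mol for the ethoxy member: the two lie 1.6 kcal/mol apart, and the ethoxy member has the lower barrier. Between B3LYP/def2-SVP and B3LYP-D3(BJ)/def2-SVP the two barriers move by -6.6 kcal/mol (the methyl member) and -6.1 kcal/mol (the ethoxy member): the gap (the ethoxy member's barrier less the methyl member's) goes from -2.1 kcal/mol to -1.6 kcal/mol and so moves by 0.5 kcal/mol. Across 101 counted pairs of 82 reactions in this class, barriers move by 6.1 kcal/mol in the median, gaps by 0.5 kcal/mol, each taken without its sign; in eight of ten pairs the gap moves by 1.0 kcal/mol at most; among the 51 pairs with a called gap at B3LYP/def2-SVP the order is the same at B3LYP-D3(BJ)/def2-SVP for 40, the other way round for none and too close to call for 11; the count holds this pair too. Where a further pair of the class comes in, the gap at B3LYP-D3(BJ)/def2-SVP is usually found within 1.0 kcal/mol of the gap at B3LYP/def2-SVP; against a gap's 0.5 kcal/mol, a barrier's own median move is 6.1 kcal/mol: twice as much or more; how true either level is lies outside these numbers. The gap of this pair moves by 0.5 kcal/mol, which lies within the 1.0 kcal/mol of eight in ten; the order of the two holds, with the ethoxy member the lower at B3LYP/def2-SVP as at B3LYP-D3(BJ)/def2-SVP.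

How often such an estimate holds was counted on some computed cases of the class; for further cases it may hold less often.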